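The first thought on seeing `c1coc([C:4]2=[CH:9][C:2](=[O:5])[C:7](=[O:1])[O:6]2)n1>>c1coc([C:4]([CH:9]=[C:2]=[O:5])=[O:6])n1.[C-:7]#[O+:1]` is a question: which atom has to leave the ring? The step drawn here, read from left to right, is a loss of carbon monoxide from a furan-2,3-dione to an alpha-oxoketene. As drawn, C7 stands in the ring between C2 and O6 and carries O1 as a carbonyl oxygen. C2 carries O5, and C9 links C2 to C4.

The forecaster thought first of C7, which would leave with O1 as carbon monoxide. It pictured the bonds from C7 to C2 and to O6 breaking in one step. The forecaster argued that a bond between two carbonyl carbons should be weak. It reasoned that C7-C2 would lengthen easily because the fragment at C2 was already a nascent ketene conjugated through C9 to C4. C7-C2 should therefore be stretched past any bonding distance at the saddle point. The forecaster judged O6-C7 an ester-type bond and mistakenly held that it would gain double-bond character, though only late; as drawn, this bond breaks and it is O6-C4 that becomes double. In the forecaster's view, O6-C7 should stretch less than C7-C2. The forecaster expected the very stable carbon monoxide and the extended conjugation of the product to ease the climb. It reasoned that two sigma bonds still had to break at the saddle point. The forecaster pictured one bond largely broken there and the other partly broken. It concluded that the saddle point should stand at a central position along the path.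

Each of these claims needs its own test. Before any height is worth quoting, what kind of point is this? The optimised structure has a single imaginary frequency of 309i cm-1. The path has a single stage.

How high, then, is the climb? Unless something else is named, an energy here is an electronic energy at ωB97M-V/def2-TZVP on geometries from B3LYP-D3(BJ)/def2-SVP in the gas phase, and a barrier is counted from the reactant at its lowest located minimum. The calculation arrives at a 25.0 kcal/mol barrier in electronic energy above the reactant at its lowest located minimum at ωB97M-V/def2-TZVP//B3LYP-D3(BJ)/def2-SVP in the gas phase. The blind forecast of 31.0 kcal/mol for the barrier in electronic energy above the reactant at its lowest located minimum at ωB97M-V/def2-TZVP//B3LYP-D3(BJ)/def2-SVP in the gas phase came out 6.0 kcal/mol too high.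

Where does the path end? The step as a whole comes to a 10.4 kcal/mol reaction energy in electronic energy between the separate, relaxed molecules of the two sides at ωB97M-V/def2-TZVP//B3LYP-D3(BJ)/def2-SVP in the gas phase.

A height says nothing about geometry, so the two breaking bonds must be taken one at a time. What is the length of the bond between the two carbonyl carbons? The computed path starts from C7-C2 at 1.56 Å at the reactant end of the path and reaches C7-C2 at 2.03 Å at the transition state. The forecast of 2.10 Å for C7-C2 came out 0.07 Å too long, which counts as a hit.

And the bond from C7 to the ring oxygen? For this one the path runs from O6-C7 at 1.40 Å at the reactant end of the path to O6-C7 at 2.06 Å at the transition state. The forecast of 1.72 Å for O6-C7 came out 0.34 Å too short.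

Lengths of different bond types are hard to compare directly, so a second measure is needed. By bond order is meant the Wiberg bond order in the IAO basis, by charge the IAO charge, at B3LYP-D3(BJ)/def2-SVP. How much of each breaking bond remains at the saddle point? The bond order of O6-C7 at the transition state, 0.26, is smaller than that of C7-C2, 0.40.

What of the bonds that stay? The departing fragment has a bond order of 2.39 for C7-O1 at the transition state, and the ketene part has a bond order of 1.93 for O5-C2 and a bond order of 1.42 for C2-C9. At the other end of the chain stand a bond order of 1.54 for O6-C4 and a bond order of 1.22 for C9-C4.

Does charge move as well? The ring oxygen shows -0.31 e on O6 at the reactant end of the path and -0.40 e on O6 at the transition state. The departing carbon shows 0.47 e on C7 at the reactant end of the path and 0.29 e on C7 at the transition state. The carbon that becomes the ketene carbon shows 0.29 e on C2 at the reactant end of the path and 0.42 e on C2 at the transition state.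

Which bonds carry the motion across the saddle point? C7-C2 makes up 66% of the stretching of the two breaking bonds in the imaginary mode, and O6-C7 makes up 34% of the stretching of the two breaking bonds in the imaginary mode.

One thing remains to be asked: in what sequence do the bonds go, and where on the path does the saddle point stand? Along the path O6-C7 changes before C7-C2. O6-C7 has covered 74% of the way to its product bond order at the transition state. C7-C2 has covered 54% of the way to its product bond order. On average the two breaking bonds stand at 64% of their change in bond order. The blind forecast that the transition state would be central does not hold: the transition state is late.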